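Start with the groups, read straight off the drawing of the step: `C/[N+:5]([CH2-:1])=[CH:7]/[C:2](C)=[O:4].C[C:8]#[C:9]Br>>C[N:5]1[CH2:1][C:9](Br)=[C:8](C)[C@H:7]1[C:2](C)=[O:4]`.

The step drawn here, read from left to right, is a 1,3-dipolar cycloaddition of an azomethine ylide to an alkyne.

The left-hand molecule, the ylide, has its reacting atoms in a chain of three, C1, N5 and C7. C1 is a methylene end and bears the formal negative charge. N5 bears the formal positive charge and a methyl group, with a single bond to C1 and a double bond to C7. C7 bears one hydrogen and an acetyl group, whose carbonyl carbon is C2 and whose oxygen is O4. The alkyne partner is a short one: C8 bears a methyl group, C9 bears a bromine, and C8-C9 is drawn as a triple bond.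

The product is a neutral five-membered ring holding one nitrogen and four carbons. The new bonds are C7-C8 and C1-C9, and no drawn bond is gone outright. In the product, C8-C9 is drawn as a double bond, and the link between N5 and C7 is drawn single. Neither C1 nor N5 bears a formal charge there. C7 is a stereocentre, drawn with one defined configuration, and its four neighbours are N5, C8, C2 and a hydrogen.

The geometries come from B3LYP-D3(BJ)/def2-SVP and stay the same at both levels; by reaction energy is meant the difference between the separate, relaxed molecules of the two sides; all energies are electronic energies in the gas phase.

This step's reaction energy is -72.1 kcal/mol at M06-2X/def2-TZVP and -77.9 kcal/mol at ωB97M-V/def2-TZVP; that is a shift of -5.8 kcal/mol.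

In this class, with 482 steps counted, the shift has a median of -5.5 kcal/mol, eight of ten from -6.7 kcal/mol to -4.3 kcal/mol; this step, one of those counted, lies inside that span.

On a further step of the class, take 5.5 kcal/mol off its reaction energy at M06-2X/def2-TZVP to estimate the one at ωB97M-V/def2-TZVP, with a margin of 1.2 kcal/mol (how far that span reaches from its median); that margin is on the change of level alone.

Applied to this step, the rule turns -72.1 kcal/mol into -77.6 kcal/mol (less 5.5 kcal/mol), against -77.9 kcal/mol at ωB97M-V/def2-TZVP, 0.3 kcal/mol away, inside the margin.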